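`C[S@@:7](=[O:3])[CH2:5][CH2:4]C=O>>C[S:7][OH:3].O=C[CH:4]=[CH2:5]`

`COC(OC)[CH2:4][CH2:5][S@:7](C)=[O:3]>>COC(OC)[CH:4]=[CH2:5].C[S:7][OH:3]`

Each of the two reactions drawn here, read from left to right, is a sulfoxide syn elimination.

The single change: the formyl member has a formyl group on C4, and the dimethoxymethyl member has a dimethoxymethyl group on that same carbon. Everything else in the two reactants is drawn alike, apart from the configuration at S7, which does not affect the barriers. Each is a short chain ending in a sulfoxide: S7 bears a methyl group and the oxygen O3, and is joined to the methylene carbon C5, which is joined to C4. C4 bears H4 and the varied group. The formyl member's reactant is an aldehyde; the dimethoxymethyl member's is the dimethyl acetal of that aldehyde.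

The bond changes are the same in both reactions. H4-O3 forms, H4-C4 breaks and C5-S7 breaks, while C4-C5 rises to a double bond and S7-O3 drops to a single bond. The varied group sits directly on a reacting atom: C4 gives up H4 and becomes one end of the new double bond. No bond inside the group is drawn as changing.

Both reactions give methanesulfenic acid, with S7 bound to its methyl group and to O3, and O3 bound to the former H4. The second product is an alkene with a terminal methylene at C5: propenal from the formyl member, and propenal's dimethyl acetal from the dimethoxymethyl member.

Every barrier below is an electronic energy in the gas phase; the two barriers have the same kind of zero: the reactant at its lowest located minimum; the energies at both levels rest on the geometries optimised at B3LYP-D3(BJ)/def2-SVP; a gap is called only where it is larger than 1.0 kcal/mol.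

The formyl member comes to a barrier of 20.4 kcal/mol at M06-2X/def2-TZVP, the dimethoxymethyl member to one of 32.8 kcal/mol; the formyl member's is the lower by 12.4 kcal/mol.

For the formyl member the barrier at ωB97M-V/def2-TZVP is 22.2 kcal/mol, for the dimethoxymethyl member it is 34.5 kcal/mol: the formyl member has the lower barrier, by 12.3 kcal/mol.

Going from M06-2X/def2-TZVP to ωB97M-V/def2-TZVP, the barrier of the formyl member moves by +1.8 kcal/mol, that of the dimethoxymethyl member by +1.7 kcal/mol; the gap between the two, counted as the dimethoxymethyl member's barrier less the formyl member's, changes from +12.4 kcal/mol to +12.3 kcal/mol, by 0.1 kcal/mol.

For the 72 pairs counted in this class, which 66 reactions make up, by size, the median move is 1.7 kcal/mol for a barrier and 0.1 kcal/mol for a gap, and eight gaps of ten move by 0.4 kcal/mol or less; among the 55 pairs with a called gap at M06-2X/def2-TZVP the order is the same at ωB97M-V/def2-TZVP for 55, the other way round for none and too close to call for none; this pair is one of those counted.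

Where a further pair of the class comes in, the gap at ωB97M-V/def2-TZVP is estimated as the gap at M06-2X/def2-TZVP, plus or minus 0.4 kcal/mol in eight cases of ten; against a gap's 0.1 kcal/mol, a barrier's own median move is 1.7 kcal/mol: twice as much or more; these numbers leave aside how near either level comes to the truth.

With 0.1 kcal/mol, the move of this pair's gap lies within the allowance of 0.4 kcal/mol; the formyl member has the lower barrier at M06-2X/def2-TZVP and at ωB97M-V/def2-TZVP alike: the order holds.

How often such an estimate holds was counted on some computed cases of the class; for further cases it may hold less often.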